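Student: When `C#[N+][NH-]` meets `CO/C=C/[N+](=O)[O-]`, which end of the alkene bonds to which end of the three-atom molecule, and what does the calculation say about the two ways of doing it?

Tutor: Let's begin with what the two ways share, and for that we need the atoms labelled. In `[CH:8]#[N+:3][NH-:5]` the chain runs C8, N3, N5. C8 is triple-bonded to N3, N3 is singly bonded to N5, N3 carries the formal positive charge and N5 the formal negative one. In `CO/[CH:7]=[CH:6]/[N+](=O)[O-]` the double bond joins C7, which bears the methoxy group, to C6, which bears the nitro group. Both paths tie the two ends of the chain to the two alkene carbons in the same step, and each closes a ring of five atoms. In each product C6-C7 has dropped to a single bond, and C8 and N3 are joined by a double bond.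

The fork lies in which end goes to which carbon. On the nitro-bearing carbon at nitrogen path, C8-C7 forms and N5-C6 forms, as `[CH:8]#[N+:3][NH-:5].CO/[CH:7]=[CH:6]/[N+](=O)[O-]>>CO[C@H:7]1[CH:8]=[N:3][NH:5][C@@H:6]1[N+](=O)[O-]` sets out. The ring of `CO[C@H:7]1[CH:8]=[N:3][NH:5][C@@H:6]1[N+](=O)[O-]` therefore has the nitro group on the carbon bonded to N5. On the nitro-bearing carbon at carbon path, C8-C6 forms and N5-C7 forms, as `[CH:8]#[N+:3][NH-:5].CO/[CH:7]=[CH:6]/[N+](=O)[O-]>>CO[C@H:7]1[NH:5][N:3]=[CH:8][C@@H:6]1[N+](=O)[O-]` sets out. In `CO[C@H:7]1[NH:5][N:3]=[CH:8][C@@H:6]1[N+](=O)[O-]` it is the methoxy group that stands on the carbon bonded to N5.

That leaves several questions open. How far have the new bonds come at each transition state? How high is each barrier? And do the two new bonds of a path travel as a pair?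

We need one definition for talking about progress: by bond order is meant the Wiberg bond order in the IAO basis, at B3LYP-D3(BJ)/def2-SVP. Now take the nitro-bearing carbon at nitrogen path, whose saddle point has C8-C7 at 2.11 Å and N5-C6 at 2.43 Å at the transition state of the nitro-bearing carbon at nitrogen path. In terms of bond order, the two forming bonds have made 29% of their change in bond order on average. Turning to the nitro-bearing carbon at carbon path, the optimised structure has C8-C6 at 2.27 Å and N5-C7 at 2.37 Å at the transition state of the nitro-bearing carbon at carbon path. Here the two forming bonds have made 24% of their change in bond order on average.

How high do these two saddle points stand? For the energies, what follows is electronic energy at ωB97M-V/def2-TZVP on geometries from B3LYP-D3(BJ)/def2-SVP in the gas phase wherever nothing else is named, with each barrier counted from the separated molecules. In the calculation, from the nitro-bearing carbon at nitrogen path to the nitro-bearing carbon at carbon path the barrier in electronic energy above the separated molecules at ωB97M-V/def2-TZVP//B3LYP-D3(BJ)/def2-SVP in the gas phase goes down by 3.0 kcal/mol, from 8.5 kcal/mol to 5.5 kcal/mol. On that gap, the nitro-bearing carbon at carbon path is favoured over the nitro-bearing carbon at nitrogen path, of the paths computed.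

What sets the two transition states apart? Start with their place along the reaction: the transition state is early in both paths. How do the two shares of bond change compare? The mean share of their change in bond order that the two forming bonds have made at the transition state of the nitro-bearing carbon at nitrogen path, 29%, and that at the transition state of the nitro-bearing carbon at carbon path, 24%, are about the same. Next comes the balance between the two new bonds of each path, and here the synchronicity at the transition state of the nitro-bearing carbon at nitrogen path, 0.69, is smaller than that at the transition state of the nitro-bearing carbon at carbon path, 0.93. Which new bond has come further on each path? C8-C7 is further along than N5-C6 at the transition state of the nitro-bearing carbon at nitrogen path, while at the transition state of the nitro-bearing carbon at carbon path, C8-C6 and N5-C7 are about equally far along.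

What about the two products themselves? The reaction energy in electronic energy between the separate, relaxed molecules of the two sides at ωB97M-V/def2-TZVP//B3LYP-D3(BJ)/def2-SVP in the gas phase on the nitro-bearing carbon at nitrogen path, -63.7 kcal/mol, and that on the nitro-bearing carbon at carbon path, -64.7 kcal/mol, are about the same.

And what does the level used for the geometries give for the two barriers? The barrier in electronic energy above the separated molecules at B3LYP-D3(BJ)/def2-SVP in the gas phase on the nitro-bearing carbon at nitrogen path, 4.9 kcal/mol, is higher than that on the nitro-bearing carbon at carbon path, 2.5 kcal/mol.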